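Two bonds have to be made and one broken in `FC[C:6](CF)=[O+:1][O-:4].[OH2:5]>>FC[C:6](CF)([O:1][OH:4])[OH:5]`: C6-O5 and O4-H5 form, and O5-H5 breaks. As drawn, from left to right, this step is a gas-phase addition of the O-H bond of a single water or alcohol molecule across a carbonyl oxide.

I read this the way I read any reaction scheme, atom by atom. In the carbonyl oxide `[O-:4][O+:1]=[C:6](CF)CF`, C6 bears two fluoromethyl groups and a double bond to O1. O1 carries the positive charge and is joined to O4, which carries the negative charge. The water molecule `[OH2:5]` supplies O5 and H5. In the product `[OH:4][O:1][C:6]([OH:5])(CF)CF`, C6 has four single bonds: two to the fluoromethyl groups, one to O1 and one to O5, which is now a hydroxyl oxygen. The former H5 sits on O4, at the end of the chain through O1. C6-O1 drops to a single bond, and the two formal charges are gone. So H5 has to change oxygens, from O5 to O4, and O5 has to reach C6.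

That much the drawing gives. The rest has to come from the calculation, and I want it in plain terms: how high, where, and in what order.

Throughout, energies are given in electronic energy at B3LYP-D3(BJ)/def2-SVP in the gas phase, unless something else is named, and a barrier is counted from the complex of the two partners. Bond orders are Wiberg bond orders in the IAO basis.

Look at C6-O5, O4-H5 and O5-H5: 3% into the stretch of the path in which the bonds change, the electronic energy at B3LYP-D3(BJ)/def2-SVP in the gas phase stands at 4.6 kcal/mol above the complex of the two partners; C6-O5 is 2.27 Å long (bond order 0.14), O4-H5 is 1.78 Å long (0.12), O5-H5 is 1.00 Å long (0.76).

How high is the climb? The calculation gives a barrier in electronic energy above the complex of the two partners at B3LYP-D3(BJ)/def2-SVP in the gas phase that comes to 6.7 kcal/mol. Recomputed, the same step comes with a barrier in electronic energy above the complex of the two partners at ωB97M-V/def2-TZVP//B3LYP-D3(BJ)/def2-SVP in the gas phase that comes to 8.5 kcal/mol.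

Where on the way does the transition state lie? The transition state comes at 32% of the stretch of the path in which the bonds change. Judged by how far the bond changes have come at the transition state, 25% on average (under 40% early, over 60% late), the transition state is early; the per cent of the stretch says where it lies on the way, which is another measure.

Do O4-H5 and O5-H5 change together or one after the other? Along the path O4-H5 and O5-H5 change together. Along the path the bonds change in one stage.

At what point along the path does each of the three bonds reach its midpoint? C6-O5 is half changed at 44% of the stretch of the path in which the bonds change, O4-H5 is half changed at 45% of that stretch, and O5-H5 is half changed at 46% of that stretch.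

Now C6-O5, O4-H5 and O5-H5 once more: 98% into the stretch of the path in which the bonds change, the electronic energy at B3LYP-D3(BJ)/def2-SVP in the gas phase stands at 31.9 kcal/mol below the complex of the two partners; C6-O5 is 1.42 Å long (bond order 0.95), O4-H5 is 0.98 Å long (0.80), O5-H5 is 1.85 Å long (0.07).

At 98% of that stretch the path is not yet at its end: the energy there lies 4.9 kcal/mol above the minimum at the product end of the path. For the whole step the calculation finds a reaction energy in electronic energy between the minima at the two ends of the path at B3LYP-D3(BJ)/def2-SVP in the gas phase that comes to -36.8 kcal/mol.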